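A: How high is the barrier in each of these amides?

B: OrbMol v2 (a neural network potential) gave both geometries and energies. Start with the drawing of case A: `c1c(ccc(c1)-c1n[c:4](n(n1)-c1ccccc1)[NH:2][C:5](=[O:3])[c:6]1ccccc1)OC`. C5 is the carbonyl carbon, carrying O3 and a phenyl ring through C6. N2 carries H2 and joins C4 of a triazole ring, and that ring bears a phenyl group on nitrogen and a methoxyphenyl group on carbon.

A: Here is case B: `C(/CCC)(=C/[C:9]([NH:10][c:11]1ccc2OCCOc2c1)=[O:7])c1ccc(cc1)C(C)(C)C`. C9 carries O7 and an alkene, whose far carbon holds a propyl chain and a tert-butylphenyl ring. N10 carries H10 and joins C11, on the benzene ring of a benzodioxane unit.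

B: And case C: `C1C[C@H]2C[N:12](CC[C@H]2N1C(OC1CC1)=O)[C@H:17](C)[C:18](=[O:13])[NH:15][c:14]1ccc(Cl)cc1`. C18 carries O13 and joins C17, which holds a methyl group and N12. N12 belongs to a piperidine ring fused to a pyrrolidine ring, and the pyrrolidine nitrogen bears a cyclopropyl carbamate. N15 carries H15 and joins C14 of a chlorophenyl ring.

A: Each shows a turn about the bond from carbon to nitrogen in an N-aryl amide. Walk me through the first.

B: C4 and H2 of case A trade places: C4 is on the side of O3 before the turn, H2 after the turn. C5-N2 of case A moves from 1.38 Å through 1.46 Å at the transition state to 1.40 Å. The group joined through C4-N2 of case A turns as well, and the group joined through C5-C6 of case A turns as well.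

A: And the second?

B: The side of O7 of case B is held by C11 before the turn and by H10 after the turn. Before the turn C9-N10 of case B is 1.37 Å, at the transition state 1.46 Å, after the turn 1.37 Å. N10-C11 of case B turns as well on the way.

A: The last one?

B: Before the turn C14 of case C stands on the side of O13, and after the turn H15 does. C18-N15 of case C is 1.36 Å before the turn, 1.45 Å in the transition structure and 1.37 Å after the turn. At the transition state H15···N12 of case C comes to 3.9 Å; it is 2.1 Å before the turn and 3.8 Å after the turn. The group joined through C17-C18 of case C turns as well, and N15-C14 of case C turns as well on the way.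

A: How do the barriers rank?

B: Numbers mean gas-phase electronic energy, counted from the starting form. The calculation yields a saddle point 9.8 kcal/mol above the start for case A and a climb of 15.1 kcal/mol to the saddle point for case B. Then comes a 20.1 kcal/mol barrier for case C. A single starting conformer stands behind each barrier.

A: Where do the paths end?

B: Counted from the start, the final form of case A is 1.4 kcal/mol higher. The end minus the start of case B comes to 0.8 kcal/mol, and the two count as level. The second minimum of case C sits 4.7 kcal/mol above the first.

A: Give me the order.

B: The barriers rise in the order case A, case B, case C.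

A: Does the axis alone set those gaps?

B: These are different molecules, so a gap in barrier need not come from the axis alone.

A: And the paths themselves?

B: Each molecule has one located transition state here, and others may exist.

A: What stands behind those energies?

B: OrbMol v2 mimics ωB97M-V in def2-TZVPD.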